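`C[S:5]Cc1ccoc1.CO[CH2:1][Br:8]`

Look at what sits around the reacting atoms. S5 is a sulfide sulfur with two carbon groups on it: a methyl group and a methylene that leads straight to a furan ring. The furan is a five-membered ring with one oxygen in it. C1 is a methylene carbon that bears the bromine Br8 and an oxygen, and that oxygen carries a methyl group. The drawn reaction is `C[S:5]Cc1ccoc1.CO[CH2:1][Br:8]>>CO[CH2:1][S@@+:5](C)Cc1ccoc1.[Br-:8]`. As drawn, from left to right, this step is a bimolecular alkylation of a sulfide by an alkyl halide to a sulfonium salt. S5-C1 forms and C1-Br8 breaks in the same step. Both partners are neutral as drawn; the right-hand side shows a sulfonium cation with three carbon groups on sulfur and a bromide anion.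

From the structures alone, the forecaster reasoned that the oxygen on C1 could feed a lone pair into that carbon as C1-Br8 stretches. The forecaster expected bromide to move away before sulfur came close, so it thought C1-Br8 would run ahead of S5-C1. The forecaster argued that an activated carbon, a soft sulfur, a good leaving group and a polar medium should all help to keep the barrier down. The transition state should sit roughly midway, so the forecaster judged it central. The forecaster pictured a single saddle with no intermediate, so it concluded that the path would run in one stage.

Now the path itself. What follows is electronic energy at B3LYP-D3(BJ)/ma-def2-SVP (with p functions on hydrogen) in a conductor-like polarizable continuum model of acetonitrile wherever nothing else is named, with each barrier counted from the complex of the two partners; the geometries were optimised in that medium too. Bond orders are Wiberg bond orders in the IAO basis.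

For the atoms S5, C1 and Br8, 3% into the stretch of the path in which the bonds change, the electronic energy at B3LYP-D3(BJ)/ma-def2-SVP (with p functions on hydrogen) in a conductor-like polarizable continuum model of acetonitrile stands at 1.6 kcal/mol above the complex of the two partners; S5-C1 is 3.24 Å long (bond order 0.03), C1-Br8 is 2.19 Å long (0.74).

Where does the transition state lie? The transition state comes at 48% of the stretch of the path in which the bonds change. As for its character, the blind forecast that the transition state would be central holds: judged by how far the bond changes have come at the transition state, 49% on average (under 40% early, over 60% late), the transition state is central; the per cent of the stretch says where it lies on the way, which is another measure.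

How high is the pass? The calculation gives a barrier in electronic energy above the complex of the two partners at ωB97M-V/def2-TZVP//B3LYP-D3(BJ)/ma-def2-SVP (with p functions on hydrogen) in a conductor-like polarizable continuum model of acetonitrile that comes to 10.1 kcal/mol. Beside that stands a barrier in electronic energy above the complex of the two partners at B3LYP-D3(BJ)/ma-def2-SVP (with p functions on hydrogen) in a conductor-like polarizable continuum model of acetonitrile that comes to 6.0 kcal/mol. The blind forecast of 10.0 kcal/mol for the barrier in electronic energy above the complex of the two partners at B3LYP-D3(BJ)/ma-def2-SVP (with p functions on hydrogen) in a conductor-like polarizable continuum model of acetonitrile came out 4.0 kcal/mol too high.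

Do C1-Br8 and S5-C1 change together or one after the other? The blind forecast that C1-Br8 would change before S5-C1 along the path holds: along the path C1-Br8 changes before S5-C1. C1-Br8 is half changed at 33% of the stretch of the path in which the bonds change; S5-C1 is half changed at 66% of that stretch. Over the whole passage, the blind forecast that the path would run in one stage holds: the path runs in one stage.

Look again at S5-C1 and C1-Br8: 75% into the stretch of the path in which the bonds change, the electronic energy at B3LYP-D3(BJ)/ma-def2-SVP (with p functions on hydrogen) in a conductor-like polarizable continuum model of acetonitrile stands at 4.1 kcal/mol above the complex of the two partners; S5-C1 is 2.32 Å long (bond order 0.55), C1-Br8 is 3.09 Å long (0.07). At 75% of that stretch the path is not yet at its end: the energy there lies 9.5 kcal/mol above the minimum at the product end of the path. The step comes out with a reaction energy in electronic energy between the minima at the two ends of the path at B3LYP-D3(BJ)/ma-def2-SVP (with p functions on hydrogen) in a conductor-like polarizable continuum model of acetonitrile that comes to -5.4 kcal/mol.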